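Bonds to make and break in `C/[N:6]=[CH:2]\C.C[CH2:9][CH2:8][NH2:1]>>[NH:1]=[CH2:8].C[NH:6][CH:2](C)[CH2:9]C`: C9-C2 and H1-N6 form, C8-C9 and N1-H1 break. The bonds that change in this step: a carbon-carbon bond forms, a hydrogen-nitrogen bond forms, a carbon-carbon bond breaks, a hydrogen-nitrogen bond breaks, a carbon-nitrogen single bond becomes a double bond and a carbon-nitrogen double bond becomes a single bond; the members of its class, steps that start from two molecules, drawn from a public data set and recomputed here, share this pattern. The sorting looks at the changing bonds and at which of them share an atom, at nothing beyond in the molecules; the members hold up to 10 non-hydrogen atoms. One reactant, `C/[CH:2]=[N:6]\C`, is an imine: C2 carries a methyl group and one hydrogen and is double-bonded to N6, which carries the other methyl group. The other reactant, `C[CH2:9][CH2:8][NH2:1]`, is propylamine, a primary amine. Its N1 bears two hydrogens, H1 among them, and is bound to the methylene C8. C8 is bound in turn to the methylene C9, which carries the terminal methyl group. C9 and H1 are the two atoms that each change partner: C9 from C8 to C2, H1 from N1 to N6. C8-N1 rises to a double bond and C2-N6 drops to a single bond. At the saddle point the reacting atoms form a ring of six atoms, running C9, C2, N6, H1, N1, C8. The products are two new molecules. One is methanimine, `[CH2:8]=[NH:1]`, with two hydrogens on C8 and one on N1. The other is the secondary amine `C[CH2:9][CH:2](C)[NH:6]C`, where C2 now bears an ethyl group through C9, and N6 now bears the former H1. Both barriers count from the separated molecules, at B3LYP-D3(BJ)/def2-SVP, with geometries and harmonic frequencies of that level, as ideal gases at 298.15 K and 1 atm each; in this class two molecules meet at the saddle point. The Gibbs free energy of activation is the electronic barrier plus the changes in zero-point energy and thermal enthalpy, plus the entropy term, which is minus the temperature times the change in entropy. +9.6 kcal/mol: that is the correction of this step, whose barrier is 65.9 kcal/mol in electronic energy and 75.5 kcal/mol in free energy. By itself the entropy term is +12.1 kcal/mol: two molecules that moved freely are one unit at the saddle point, and that motion is now vibration. +10.5 kcal/mol is the median correction over 91 of the class's steps, and +8.4 kcal/mol to +11.7 kcal/mol holds four in five of them; the step told here lies inside that range. A margin of 2.1 kcal/mol around the electronic barrier plus 10.5 kcal/mol took in at least four in five of these steps: keep it for a further step. 65.9 kcal/mol plus 10.5 kcal/mol makes 76.4 kcal/mol; computed: 75.5 kcal/mol; the gap, 0.9 kcal/mol, lies inside the margin. On the same geometries the more reliable ωB97M-V/def2-TZVP gives this step an electronic barrier of 76.5 kcal/mol.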